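`CCO[C@]1(C)C[C@H:3]2[CH:9]=[N:1][C@@H:6]1[N:8]=[N:2]2`

Student: When someone quotes the barrier of this step, which number is it?

Tutor: Start with the drawing. The bicyclic reactant has C3 and C6 as its bridgeheads. A methylene group stands next to C3, and the ring carbon next to C6 carries an ethoxy group and a methyl group. A second bridge runs from C3 through C9 and N1 to C6, with C9 and N1 joined by a double bond. The third bridge is N2 and N8, also joined by a double bond, with N2 on C3 and N8 on C6.

The reaction as drawn is `CCO[C@]1(C)C[C@H:3]2[CH:9]=[N:1][C@@H:6]1[N:8]=[N:2]2>>CCO[C@]1(C)C[CH:3]=[CH:9][N:1]=[CH:6]1.[N:2]#[N:8]`. As drawn, from left to right, this step is a retro-Diels-Alder loss of dinitrogen from the bicyclic adduct of an azine and an alkene. C3-N2 breaks and N8-C6 breaks. N2-N8 rises to a triple bond, C3-C9 rises to a double bond, and C6-N1 rises to a double bond, while N1-C9 drops to a single bond.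

How high is the saddle point between these structures? How does that height depend on the kind of energy? From where is it counted? And where does the step end?

Heights need a convention: unless something else is named, an energy here is an electronic energy at ωB97M-V/def2-TZVP on geometries from B3LYP-D3(BJ)/def2-SVP in the gas phase, and a barrier is counted from the reactant at its lowest located minimum. The bare electronic energy comes first. This step faces a 10.8 kcal/mol barrier in electronic energy above the reactant at its lowest located minimum at ωB97M-V/def2-TZVP//B3LYP-D3(BJ)/def2-SVP in the gas phase.

Now bring in the zero-point energy. That correction leaves an 8.9 kcal/mol barrier in electronic energy with zero-point energy above the reactant at its lowest located minimum at ωB97M-V/def2-TZVP//B3LYP-D3(BJ)/def2-SVP in the gas phase.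

The enthalpy of activation is the enthalpy difference between the transition state and the reactant, which adds thermal energy and the pressure-volume term to the zero-point-corrected energy. Here the step shows a 9.1 kcal/mol barrier in enthalpy above the reactant at its lowest located minimum at ωB97M-V/def2-TZVP//B3LYP-D3(BJ)/def2-SVP in the gas phase.

Next comes the free energy, with all modes harmonic. The calculation gives an 8.4 kcal/mol barrier in free energy (harmonic, 1 atm) above the reactant at its lowest located minimum at ωB97M-V/def2-TZVP//B3LYP-D3(BJ)/def2-SVP in the gas phase. The low modes can instead be treated after Grimme. That treatment yields an 8.6 kcal/mol barrier in free energy (low modes after Grimme, 1 atm) above the reactant at its lowest located minimum at ωB97M-V/def2-TZVP//B3LYP-D3(BJ)/def2-SVP in the gas phase.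

The standard state is the remaining choice. The harmonic treatment shows an 8.4 kcal/mol barrier in free energy (harmonic, 1 M) above the reactant at its lowest located minimum at ωB97M-V/def2-TZVP//B3LYP-D3(BJ)/def2-SVP in the gas phase. The low-mode treatment shows an 8.6 kcal/mol barrier in free energy (low modes after Grimme, 1 M) above the reactant at its lowest located minimum at ωB97M-V/def2-TZVP//B3LYP-D3(BJ)/def2-SVP in the gas phase.

From where is the climb counted? Every figure so far starts at the reactant's lowest minimum. The path itself also begins at a minimum, at its reactant end. That starting point carries a 10.8 kcal/mol barrier in electronic energy above the minimum at the reactant end of the path at ωB97M-V/def2-TZVP//B3LYP-D3(BJ)/def2-SVP in the gas phase.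

Where does the step lead? The products are `CCO[C@@]1(C)C=NC=CC1` and `N#N`. The step closes with a reaction energy in electronic energy between the minima at the two ends of the path at ωB97M-V/def2-TZVP//B3LYP-D3(BJ)/def2-SVP in the gas phase that comes to -34.7 kcal/mol. The method of the geometries offers a reaction energy in electronic energy between the minima at the two ends of the path at B3LYP-D3(BJ)/def2-SVP in the gas phase that comes to -32.3 kcal/mol.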